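Two bonds have to be made in `C/[CH:5]=[CH:2]/[CH:9]=[CH2:7].FC(F)C[CH:8]=[O:3]>>C[C@H:5]1[CH:2]=[CH:9][CH2:7][O:3][C@@H:8]1CC(F)F`: C5-C8 and C7-O3. The step drawn here, read from left to right, is a hetero-Diels-Alder reaction of a diene with a heterodienophile. No pair of bonded atoms comes apart in the drawing. C5-C2 drops to a single bond, C9-C7 drops to a single bond, C8-O3 drops to a single bond, and C2-C9 rises to a double bond.

Which atoms end up in the new ring? C5 carries the methyl group of the diene, and C7 is its methylene end. C8 is the aldehyde carbon with the difluoroethyl group, and O3 is its oxygen. The drawn product therefore holds a six-membered ring running through C5, C2, C9, C7, O3 and C8, with the double bond now between C2 and C9.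

Where were the structures found? The saddle point and the minima on both sides were optimised at B3LYP-D3(BJ)/def2-SVP in the gas phase. At the saddle point the reacting atoms form a ring of six atoms, and the transition state is exo.

How high is that saddle point, and what reaction energy belongs to the step? Unless something else is named, barriers are counted from the separated molecules and given in electronic energy, in the gas phase, at B3LYP-D3(BJ)/def2-SVP. The calculation arrives at a barrier of 18.6 kcal/mol above the separated molecules, in electronic energy at B3LYP-D3(BJ)/def2-SVP in the gas phase. For the step as a whole it has a -27.4 kcal/mol reaction energy between the separate, relaxed molecules of the two sides, in electronic energy at B3LYP-D3(BJ)/def2-SVP in the gas phase.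

What does a second basis set give? In a single point on those structures, the saddle point stands at a barrier of 24.2 kcal/mol above the separated molecules, in electronic energy at B3LYP-D3(BJ)/def2-TZVP//B3LYP-D3(BJ)/def2-SVP in the gas phase. The step comes out with a -20.6 kcal/mol reaction energy between the separate, relaxed molecules of the two sides, in electronic energy at B3LYP-D3(BJ)/def2-TZVP//B3LYP-D3(BJ)/def2-SVP in the gas phase. What is the shift against the geometry's own level? From B3LYP-D3(BJ)/def2-SVP to B3LYP-D3(BJ)/def2-TZVP//B3LYP-D3(BJ)/def2-SVP the barrier, counted from the separated molecules, rises by 5.6 kcal/mol; both barriers are in electronic energy in the gas phase.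

What does a second functional give, with the basis set kept from the previous level? In another single point on those structures, the saddle point now stands at a barrier of 27.5 kcal/mol above the separated molecules, in electronic energy at ωB97X-D/def2-TZVP//B3LYP-D3(BJ)/def2-SVP in the gas phase. The step comes out with a -26.9 kcal/mol reaction energy between the separate, relaxed molecules of the two sides, in electronic energy at ωB97X-D/def2-TZVP//B3LYP-D3(BJ)/def2-SVP in the gas phase. And the shift against the geometry's own level? From B3LYP-D3(BJ)/def2-SVP to ωB97X-D/def2-TZVP//B3LYP-D3(BJ)/def2-SVP the barrier, counted from the separated molecules, rises by 8.9 kcal/mol; both barriers are in electronic energy in the gas phase.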